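What could the forecaster see? Only the two drawn molecules, the list of bonds that change, and the question. It saw no energy, no length, no bond order. I start from the same place.

I sort out the names. Partner A is `[CH:5]#[N+:8][NH-:3]`, which bears N3, C5 and N8, and partner B is `CC[C:9]#[C:4]C(=O)OC`, which bears C4 and C9. I read the drawings next. In partner A the three labelled atoms stand in a row, with N8 in the middle bearing a formal positive charge and N3 a formal negative one. In partner B the triple bond joins C9, which carries the ethyl group, to C4, which carries the ester group. C5-C9 forms. N3-C4 forms. That closes a five-membered ring, the product `CCc1cn[nH]c1C(=O)OC`.

Now the forecast, retold briefly. The forecaster reasoned that the ester group pulls electron density out of the triple bond and makes C9 the electrophilic end. It thought of C5 as the soft, nucleophilic end of partner A, and it thought of N3 as harder. The forecaster concluded that the main interaction would run between C5 and C9, so that contact should be the tighter one at the saddle point. N3-C4 was expected to be still long there. The forecaster judged both partners reactive, so the barrier from the complex should be small. It also expected a strong release of energy on making the ring, so the saddle point should come early, with the partners still well apart.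

I commit to that and move to the calculation. I begin with geometry. The reacting atoms form a ring of five atoms at the saddle point, and the vibration that carries the system over it has a single imaginary frequency of 373i cm-1. I check the carbon-carbon contact: the optimised structure has C5-C9 measuring 2.25 Å at the transition state. The forecast of 2.25 Å for C5-C9 came out exactly right, which counts as a hit. I turn to the other contact, and the calculation finds N3-C4 measuring 2.47 Å. For this length, the forecast of 2.60 Å for N3-C4 came out 0.13 Å too long, which counts as a hit.

How high is the climb? I need a convention here: what follows is electronic energy with zero-point energy at ωB97M-V/def2-TZVP on geometries from B3LYP-D3(BJ)/def2-SVP in the gas phase wherever nothing else is named, with each barrier counted from the complex of the two partners. With that fixed, the computed path shows a barrier of 14.0 kcal/mol in electronic energy with zero-point energy above the complex of the two partners at ωB97M-V/def2-TZVP//B3LYP-D3(BJ)/def2-SVP in the gas phase. On the height, then: the blind forecast of 9.5 kcal/mol for the barrier in electronic energy with zero-point energy above the complex of the two partners at ωB97M-V/def2-TZVP//B3LYP-D3(BJ)/def2-SVP in the gas phase came out 4.5 kcal/mol too low.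

One question is left. Where on the path does the saddle point stand? I need bond orders for that, and bond orders are Wiberg bond orders in the IAO basis and charges are IAO charges, at B3LYP-D3(BJ)/def2-SVP. By that count, C5-C9 has made 20% of its change in bond order at the transition state, and N3-C4 has made 14% of its change in bond order. I also note that on average the two forming bonds stand at 17% of their change in bond order. As to the position, the blind forecast that the transition state would be early holds: the saddle point is early.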